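An amino group sits directly on each of the two carbons that are joined in the reaction `N/[CH:1]=[CH:7]\[CH3:2].N[CH:9]=[CH2:5]>>N[CH:9]([CH3:5])[CH:1](N)[CH:7]=[CH2:2]`. A class here gathers steps in which the same bonds change; in this step a carbon-carbon bond forms, a carbon-hydrogen bond forms, a carbon-hydrogen bond breaks, a carbon-carbon single bond becomes a double bond and two carbon-carbon double bonds become single bonds; its fellow members are steps that start from two molecules, from a public data set, recomputed here. Membership goes by the changing bonds and by which of them share an atom, not by what else the molecules bear; the largest member has 10 non-hydrogen atoms. One reactant, `[CH3:2]/[CH:7]=[CH:1]\N`, is a chain of three carbons: C1 bears the amino group and one hydrogen and is double-bonded to C7, which bears one hydrogen and is singly bonded to C2, a methyl carbon with H2 among its three hydrogens. The partner, `[CH2:5]=[CH:9]N`, has two carbons: C9 bears the amino group and one hydrogen and is double-bonded to C5, a methylene end. Two bonds form and one breaks. C1-C9 forms between the two amino-bearing carbons. H2 passes from C2 to C5, as C2-H2 breaks and H2-C5 forms. C2-C7 rises to a double bond, C1-C7 drops to a single bond, and C9-C5 drops to a single bond. At the saddle point the reacting atoms C1, C7, C2, H2, C5 and C9 form a ring of six atoms. In the product, `[CH2:2]=[CH:7][CH:1](N)[CH:9]([CH3:5])N`, the new carbon-carbon single bond links two neighbouring amino-bearing carbons: C1 now bears a vinyl group made of C7 and C2, and C9 bears C5 as a methyl group. Barriers from the separated molecules, in electronic energy, in the gas phase, on geometries optimised at B3LYP-D3(BJ)/def2-SVP. +1.5 kcal/mol: by so much this step's barrier moves from M06-2X/def2-TZVP, 40.9 kcal/mol, to ωB97M-V/def2-TZVP, 42.4 kcal/mol. Eight of ten of the 41 steps of its class computed alike show a move between +0.5 kcal/mol and +1.5 kcal/mol, with a median of +1.1 kcal/mol: this step lies at the upper edge of that span. Take the barrier at M06-2X/def2-TZVP of a next step computed alike and add the median of its class; the barrier at ωB97M-V/def2-TZVP should lie within 0.6 kcal/mol of that: the sum lay that near in eight of ten or more of the steps counted. This step's own barriers, 40.9 kcal/mol at M06-2X/def2-TZVP and 42.4 kcal/mol at ωB97M-V/def2-TZVP, differ by 1.5 kcal/mol; the class's median added gives a sum of 42.0 kcal/mol, 0.4 kcal/mol away: within the allowance. This step belongs to the 41 steps counted.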